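What does this step do to its atoms, and how firmly can I quote a number for a step of its kind?

Look at what sits on the reacting atoms in the drawing: `CC[N:7]=[N+:8]=[N-:1].Fc1ccccc1[C:9]#[CH:5]>>CC[n:7]1[n:8][n:1][c:9](-c2ccccc2F)[cH:5]1`. The step drawn here, read from left to right, is a 1,3-dipolar cycloaddition of an azide to an alkyne.

On the left, `CC[N:7]=[N+:8]=[N-:1]` is ethyl azide: an ethyl group sits on N7 through its methylene carbon, and N7 is joined to the middle nitrogen N8, which carries a formal plus charge and is joined in turn to the end nitrogen N1, which carries a formal minus charge. The other molecule, `[CH:5]#[C:9]c1ccccc1F`, is an alkyne with a carbon-carbon triple bond between C5 and C9. C5 is the end of the alkyne and carries one hydrogen; C9 carries a benzene ring, and that ring has a fluorine on the carbon next to the one bonded to C9. On the right stands `CC[n:7]1[cH:5][c:9](-c2ccccc2F)[n:1][n:8]1`, a single molecule with a five-membered ring of N7, N8, N1, C9 and C5. Two bonds are new: N7-C5 forms, joining the ethyl-bearing nitrogen to the hydrogen-bearing carbon, and N1-C9 forms, joining the end nitrogen to the carbon with the fluorinated benzene ring. The triple bond of the alkyne is gone from the drawing, as are the formal charges on the azide's nitrogens.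

Reaction energies are differences between the separate, relaxed molecules of the two sides; the energies are electronic, in the gas phase; the geometries come from B3LYP-D3(BJ)/def2-SVP and stay the same at both levels. This step's reaction energy reads -78.4 kcal/mol at B3LYP-D3(BJ)/def2-SVP and -69.6 kcal/mol at B3LYP-D3(BJ)/def2-TZVP: the reaction energy shifts by +8.8 kcal/mol. In this class, with 427 steps counted, the same change of level shifts the reaction energy by +8.2 kcal/mol in the median, by +7.1 kcal/mol to +9.3 kcal/mol in eight of ten; this step is among those counted and lies inside that span. Given a further step of the class, the class's rule gives its reaction energy at B3LYP-D3(BJ)/def2-TZVP as the one at B3LYP-D3(BJ)/def2-SVP plus 8.2 kcal/mol, give or take 1.1 kcal/mol (how far the span above reaches from its median); the margin is on the shift between the two levels alone, not on how accurate either level is. Worked on this step, -78.4 kcal/mol plus 8.2 kcal/mol makes -70.2 kcal/mol; the value computed at B3LYP-D3(BJ)/def2-TZVP is -69.6 kcal/mol; the difference, 0.6 kcal/mol, is inside the margin.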